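`C[C@@H:4]1[S:7][CH:3]=[C:8]1c1ccccc1`

I start with the ring and what hangs on it. C4 carries a methyl group and a hydrogen. C8, its neighbour, carries a phenyl group. C3 carries one hydrogen and stands between S7 and C8. Those atoms, C4, S7, C3 and C8, make a ring of four atoms.

Here is the step as drawn: `C[C@@H:4]1[S:7][CH:3]=[C:8]1c1ccccc1>>C/[CH:4]=[C:8](\c1ccccc1)[CH:3]=[S:7]`. S7-C4 breaks. S7-C3 rises to a double bond. C8-C4 rises to a double bond. C3-C8 drops to a single bond. So the ring opens into a chain with sulfur at its end. The methyl group stays on C4 and the phenyl group stays on C8.

As drawn, from left to right, this step is a four-electron ring opening of a 2H-thiete.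

Now I need a height for this change. Unless something else is named, an energy here is an electronic energy at B3LYP-D3(BJ)/def2-SVP in the gas phase, and a barrier is counted from the reactant at its lowest located minimum. The saddle point and the minima on both sides were optimised at B3LYP-D3(BJ)/def2-SVP, and every other level here is a single point on those structures. How high is the barrier at each level? Where does the product lie at each? How far does each number stand from the one at the geometry's own level?

My starting number is a barrier of 22.4 kcal/mol in electronic energy above the reactant at its lowest located minimum at B3LYP-D3(BJ)/def2-SVP in the gas phase. Next I take the level whose name opens the same way, and there I find a barrier of 21.9 kcal/mol in electronic energy above the reactant at its lowest located minimum at B3LYP/6-31G(d)//B3LYP-D3(BJ)/def2-SVP in the gas phase. Another functional on the same basis set comes next, with a barrier of 26.2 kcal/mol in electronic energy above the reactant at its lowest located minimum at PBE0-D3(BJ)/def2-SVP//B3LYP-D3(BJ)/def2-SVP in the gas phase. My last level has a functional and a basis set of its own, and the calculation has a barrier of 27.9 kcal/mol in electronic energy above the reactant at its lowest located minimum at ωB97M-V/def2-TZVP//B3LYP-D3(BJ)/def2-SVP in the gas phase.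

Now the other end of the step. I write down a -4.0 kcal/mol reaction energy in electronic energy between the separate, relaxed molecules of the two sides at B3LYP-D3(BJ)/def2-SVP in the gas phase. Beside it I place a -4.0 kcal/mol reaction energy in electronic energy between the separate, relaxed molecules of the two sides at B3LYP/6-31G(d)//B3LYP-D3(BJ)/def2-SVP in the gas phase. The next entry is a 0.8 kcal/mol reaction energy in electronic energy between the separate, relaxed molecules of the two sides at PBE0-D3(BJ)/def2-SVP//B3LYP-D3(BJ)/def2-SVP in the gas phase. The last entry is a 0.0 kcal/mol reaction energy in electronic energy between the separate, relaxed molecules of the two sides at ωB97M-V/def2-TZVP//B3LYP-D3(BJ)/def2-SVP in the gas phase.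

Back to the barrier, and I take the levels in the same order, each against the geometry's own. Going from B3LYP-D3(BJ)/def2-SVP to B3LYP/6-31G(d)//B3LYP-D3(BJ)/def2-SVP, in electronic energy in the gas phase, moves the barrier, counted from the reactant at its lowest located minimum, by 0.5 kcal/mol, which counts as about the same. On to the next level. Going from B3LYP-D3(BJ)/def2-SVP to PBE0-D3(BJ)/def2-SVP//B3LYP-D3(BJ)/def2-SVP, in electronic energy in the gas phase, raises the barrier, counted from the reactant at its lowest located minimum, by 3.7 kcal/mol. One level remains. Going from B3LYP-D3(BJ)/def2-SVP to ωB97M-V/def2-TZVP//B3LYP-D3(BJ)/def2-SVP, in electronic energy in the gas phase, raises the barrier, counted from the reactant at its lowest located minimum, by 5.5 kcal/mol.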